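Question: which bonds have to be made and broken in `COC(=O)[CH:9]=[N+:8]=[N-:6].CCS(=O)(=O)[C:3]#[N:7]>>CCS(=O)(=O)[C:3]1=[N:7][N:6]=[N:8][C@@H:9]1C(=O)OC`, and what is the barrier of this step?

C9-C3 and N6-N7 are the two bonds to be made, and no bond breaks outright. C9-N8 drops to a single bond, C3-N7 drops to a double bond, and N8-N6 is drawn as a double bond on both sides of the arrow. The step drawn here, read from left to right, is a 1,3-dipolar cycloaddition of a diazo compound to a nitrile.

The diazo partner, `COC(=O)[CH:9]=[N+:8]=[N-:6]`, is methyl diazoacetate. Its carbon C9 carries one hydrogen and the methyl ester group and is joined to the inner nitrogen N8, which bears the formal positive charge as drawn; the terminal nitrogen N6 bears the formal negative charge. The nitrile partner, `CCS(=O)(=O)[C:3]#[N:7]`, is ethanesulfonyl cyanide. Its carbon C3 carries the sulfonyl group, whose sulfur holds two oxygens and an ethyl group, and is triply bonded to the nitrile nitrogen N7, which has no other substituent. Each new bond joins an end of the diazo unit to an end of the nitrile: the carbon end C9 meets the nitrile carbon C3, and the nitrogen end N6 meets the nitrile nitrogen N7.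

The product, `CCS(=O)(=O)[C:3]1=[N:7][N:6]=[N:8][C@@H:9]1C(=O)OC`, holds a new five-membered ring of C3, N7, N6, N8 and C9, and both formal charges are gone. In it C3 bears the sulfonyl group, and C9, now a stereocentre, bears its hydrogen and the ester group.

Barriers from the separated molecules, in electronic energy, in the gas phase, on geometries optimised at B3LYP-D3(BJ)/def2-SVP. At B3LYP/def2-SVP this step's barrier is 12.2 kcal/mol, at B3LYP-D3(BJ)/def2-SVP 3.6 kcal/mol: a move by -8.6 kcal/mol. In its class, 44 steps computed alike, the same change comes to -6.6 kcal/mol in the median and to between -8.7 kcal/mol and -5.2 kcal/mol in eight of ten: this step lies inside that span. A next step of this class computed alike: its barrier at B3LYP/def2-SVP plus the class's median, give or take 2.1 kcal/mol, is what to expect at B3LYP-D3(BJ)/def2-SVP: it held in eight of ten or more of these steps. On this step itself 12.2 kcal/mol with the median added gives 5.6 kcal/mol, 2.0 kcal/mol from the 3.6 kcal/mol at B3LYP-D3(BJ)/def2-SVP: within that allowance; without the median added the miss is 8.6 kcal/mol; this step is one of the 44 steps counted.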